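Put yourself in the forecaster's chair, and ask what it could see. It had the structures, the bonds that change, the level and the medium. Hidden from it was every number of the calculation. Here is what lay in front of it: `CCC(=O)/[CH:10]=[CH:2]/C.C[C:6](=[O:7])[O:5][OH:9]>>CCC(=O)[C@@H:10]1[C@@H:2](C)[O:9]1.C[C:6]([OH:7])=[O:5]`. The step drawn here, read from left to right, is an epoxidation of an alkene by a peracid (the Prilezhaev reaction). Partner A is `C/[CH:2]=[CH:10]/C(=O)CC`, which bears C2 and C10, and partner B is `C[C:6](=[O:7])[O:5][OH:9]`, which bears H9, O5, C6, O7 and O9.

Read the drawing with me. O9 carries H9 and is joined to O5, and O5 sits on C6, which also bears O7. C2 and C10 are the two ends of the double bond. C2 has a methyl group, and C10 has the carbonyl group with its ethyl chain. Which bonds must change? C2-O9 and C10-O9 form, O9-O5 breaks, and H9 leaves O9 as H9-O7 forms. In the drawing, C2-C10 drops to a single bond, C6-O7 drops to a single bond, and O5-C6 rises to a double bond. One product holds a three-membered ring, and the other is the acid.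

What did the forecaster make of this? It reasoned that O9 would behave as an electrophile and that the acyl group on C10 would pull electron density out of the double bond. It concluded that partner A would be a reluctant partner, with a barrier above that of a simple alkyl-substituted alkene. The forecaster expected the s-trans arrangement to add a small cost as well. It argued that the transition state should shift toward the product, with O9-O5 stretched and the new carbon-oxygen bonds developed. It expected the proton to trail the oxygen, with H9-O7 still a forming contact of intermediate length. The forecaster guessed a figure for the barrier and a distance for each of O9-O5 and H9-O7. It judged that the transition state would be central, with bond formation and bond cleavage both substantially advanced.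

Now open the calculation, and begin with the geometry of the oxygen-oxygen bond. The optimised structures have O9-O5 measuring 1.43 Å at the reactant end of the path and O9-O5 measuring 1.84 Å at the transition state. The forecast of 1.87 Å for O9-O5 is 0.03 Å longer than the calculated value and counts as a hit.

And the hydrogen on its way across? The path ends with H9-O7 measuring 0.99 Å at the product end of the path, and the saddle point has H9-O7 measuring 1.57 Å at the transition state. The forecast of 1.45 Å for H9-O7 is 0.12 Å shorter than the calculated value.

Look next at the alkene carbons. Around them, C2-O9 at the transition state, 1.93 Å, is shorter than C10-O9, 2.15 Å.

How far has each bond come at the saddle point? The bond orders are of Wiberg's kind, in the IAO basis and the charges are IAO charges, at B3LYP-D3(BJ)/def2-SVP. For the pair on the alkene, the bond order of C10-O9 at the transition state, 0.28, is smaller than that of C2-O9, 0.37. For the two bonds that O9 gives up, the bond order of O9-O5 at the transition state, 0.51, is smaller than that of O9-H9, 0.68. Now put these in terms of progress. O9-O5 has made 48% of its change in bond order at the transition state, C2-O9 has made 40% of its change in bond order and C10-O9 has made 30% of its change in bond order. On the hydrogen's side, O9-H9 has made 13% of its change in bond order and H9-O7 has made 17% of its change in bond order. The several forming and breaking bonds have made 30% of their change in bond order on average. The blind forecast that the transition state would be central does not hold: the saddle point is early. Along the path the bonds change in one stage.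

That leaves the energy. The setting, unless another is named: electronic energy, ωB97M-V/def2-TZVP//B3LYP-D3(BJ)/def2-SVP, the gas phase, with a barrier measured from the separated molecules. What does the whole step deliver? The two sides differ by a -49.2 kcal/mol reaction energy at ωB97M-V/def2-TZVP//B3LYP-D3(BJ)/def2-SVP in the gas phase, in electronic energy, between the separate, relaxed molecules of the two sides.

What does the saddle point cost, and who pays? The 3.1 kcal/mol of electronic energy to distort partner A, the 27.7 kcal/mol of electronic energy to distort partner B and the electronic interaction energy of -17.3 kcal/mol between them add up to the barrier of 13.5 kcal/mol in electronic energy above the separated molecules at B3LYP-D3(BJ)/def2-SVP in the gas phase.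

Does a surrounding medium matter here? Take acetonitrile as your test case: at B3LYP-D3(BJ)/def2-SVP, in electronic energy, the SMD (solvation model based on density) continuum model of acetonitrile in place of the gas phase moves the barrier, counted from the separated molecules, by 0.1 kcal/mol: the two values count as about the same.

How high is the climb, then, from one method to the next? In the calculation, with the saddle point and the minima on both sides kept as optimised at B3LYP-D3(BJ)/def2-SVP, the barrier in electronic energy above the separated molecules in the gas phase comes to 13.5 kcal/mol at B3LYP-D3(BJ)/def2-SVP, 17.2 kcal/mol at PBE0-D3(BJ)/def2-SVP, 24.0 kcal/mol at ωB97X-D/def2-SVP, 25.2 kcal/mol at ωB97X-D/def2-TZVP and 25.4 kcal/mol at ωB97M-V/def2-TZVP. The blind forecast of 22.0 kcal/mol for the barrier in electronic energy above the separated molecules at ωB97M-V/def2-TZVP//B3LYP-D3(BJ)/def2-SVP in the gas phase lies 3.4 kcal/mol under the calculated value.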